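`C[C:2](C)=[S+:7][O-:9].[CH2:6]=[CH2:8]>>C[C:2]1(C)[S:7][O:9][CH2:8][CH2:6]1`

`[CH2:2]=[S+:7][O-:9].[CH2:6]=[CH2:8]>>[CH2:2]1[S:7][O:9][CH2:8][CH2:6]1`

As drawn, from left to right, either reaction is a 1,3-dipolar cycloaddition of a sulfine (a thiocarbonyl oxide) to an alkene.

What stays the same in both: ethene, with its double bond C6-C8, and the three-atom unit C2, S7, O9 of the sulfine, where C2 is double-bonded to S7, S7 carries a formal positive charge and O9 a formal negative one. The two ends of that unit, C2 and O9, bond to the two ethene carbons: C2-C6 forms and O9-C8 forms. Neither reaction breaks a bond as drawn. C2-S7 drops to a single bond, and C6-C8 drops to a single bond. The one change is what C2 carries: two methyl groups in the methyl member, two hydrogens in the hydrogen member. The varied group therefore sits directly on a reacting atom, the carbon that takes on the new bond C2-C6. Each product is a neutral saturated five-membered ring, running C2, S7, O9, C8, C6 and back to C2. The methyl member's product has both methyl groups on C2; the hydrogen member's has a methylene there.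

Which barrier is the lower is said only for gaps over 1.0 kcal/mol; the numbers compared are electronic energies in the gas phase; a barrier means, for both members, the height above the separated molecules; the geometries come from B3LYP-D3(BJ)/def2-SVP for both levels.

The barriers at B3LYP/def2-SVP are 21.1 kcal/mol for the methyl member and 15.7 kcal/mol for the hydrogen member; the gap is 5.4 kcal/mol, and the lower barrier is the hydrogen member's.

At B3LYP-D3(BJ)/def2-SVP the calculation gives 13.7 kcal/mol for the methyl member and 10.4 kcal/mol for the hydrogen member; the gap is 3.3 kcal/mol, and the lower barrier is the hydrogen member's.

The barriers move by -7.4 kcal/mol for the methyl member and by -5.3 kcal/mol for the hydrogen member between B3LYP/def2-SVP and B3LYP-D3(BJ)/def2-SVP; the gap, the hydrogen member's barrier less the methyl member's, goes from -5.4 kcal/mol to -3.3 kcal/mol: a move of 2.1 kcal/mol.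

Taking the counted pairs of the class together, 436 pairs of 356 reactions, barriers move by 10.2 kcal/mol in the median, gaps by 0.6 kcal/mol, each taken without its sign; in eight of ten pairs the gap moves by 1.1 kcal/mol at most; where the gap is called at B3LYP/def2-SVP, in 280 pairs, the order holds at B3LYP-D3(BJ)/def2-SVP in 250, turns in none and is too close to call in 30; this pair is one of those counted.

For a further pair of this class, what the gap is at B3LYP/def2-SVP serves as the estimate at B3LYP-D3(BJ)/def2-SVP, and 1.1 kcal/mol is what eight of ten keep within; a single barrier is another matter: its median move, 10.2 kcal/mol, is at least twice the gap's, 0.6 kcal/mol; the 1.1 kcal/mol comes from the spread of the gaps' moves and holds nothing of the error of either level.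

Here the gap moves by 2.1 kcal/mol and so lies beyond the 1.1 kcal/mol that eight of ten keep; the order of the two holds, with the hydrogen member the lower at B3LYP/def2-SVP as at B3LYP-D3(BJ)/def2-SVP.

How often such an estimate holds was counted on some computed cases of the class; for further cases it may hold less often.

Oxidised sulfur needs a larger basis than def2-SVP. On the same geometries the more reliable ωB97M-V/def2-TZVP gives barriers of 23.7 kcal/mol for the methyl member and 20.8 kcal/mol for the hydrogen member.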